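`O=[C:1]=[C:7](Cl)Cl.Fc1ccccc1C[C:8]#[CH:2]`

Two bonds have to be made, C7-C8 and C1-C2, in this reaction: `O=[C:1]=[C:7](Cl)Cl.Fc1ccccc1C[C:8]#[CH:2]>>O=[C:1]1[C:7](Cl)(Cl)[C:8](Cc2ccccc2F)=[CH:2]1`. The step drawn here, read from left to right, is a [2+2] cycloaddition of a ketene with an alkyne to a cyclobutenone. Nothing on the drawing breaks outright. C7-C1 drops to a single bond. C2-C8, drawn as a triple bond in the alkyne, stands as a double bond in the product. In the starting materials C7 carries the two chlorines and C1 the oxygen, while on the alkyne C2 carries a hydrogen and C8 the methylene group with the fluorinated benzene ring attached. The carbons C1, C7, C8 and C2 end up in a ring of four, with the ketone at C1 and both chlorines on the neighbouring C7.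

Anyone wanting to make this ring has two plain questions: how high is the barrier, and how much does that number depend on the method chosen? The saddle point and the minima on both sides were optimised at B3LYP-D3(BJ)/def2-SVP, and every other level here is a single point on those geometries.

What does the geometry's own level give, and how much energy comes out over the step? Energies are given in electronic energy at B3LYP-D3(BJ)/def2-SVP in the gas phase and a barrier is counted from the complex of the two partners, unless something else is named. For this saddle point the calculation arrives at a barrier of 15.2 kcal/mol at B3LYP-D3(BJ)/def2-SVP in the gas phase, in electronic energy, above the complex of the two partners. The step as a whole has a reaction energy of -53.1 kcal/mol at B3LYP-D3(BJ)/def2-SVP in the gas phase, in electronic energy, between the minima at the two ends of the path.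

Now the structures stay, the basis set stays, and a second functional comes in. What does PBE0-D3(BJ)/def2-SVP give? This single point yields a barrier of 12.0 kcal/mol at PBE0-D3(BJ)/def2-SVP//B3LYP-D3(BJ)/def2-SVP in the gas phase, in electronic energy, above the complex of the two partners. For the step as a whole it comes to a reaction energy of -62.6 kcal/mol at PBE0-D3(BJ)/def2-SVP//B3LYP-D3(BJ)/def2-SVP in the gas phase, in electronic energy, between the minima at the two ends of the path. With B3LYP-D3(BJ)/def2-SVP as the reference, PBE0-D3(BJ)/def2-SVP//B3LYP-D3(BJ)/def2-SVP gives a barrier, counted from the complex of the two partners, that is 3.2 kcal/mol lower, in electronic energy in the gas phase.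

The last level differs from the geometry's own in functional and in basis set both. What does ωB97X-D/6-311+G(d,p) give for this saddle point? Here the computed figure is a barrier of 18.1 kcal/mol at ωB97X-D/6-311+G(d,p)//B3LYP-D3(BJ)/def2-SVP in the gas phase, in electronic energy, above the complex of the two partners. The step as a whole has a reaction energy of -55.3 kcal/mol at ωB97X-D/6-311+G(d,p)//B3LYP-D3(BJ)/def2-SVP in the gas phase, in electronic energy, between the minima at the two ends of the path. With B3LYP-D3(BJ)/def2-SVP as the reference, ωB97X-D/6-311+G(d,p)//B3LYP-D3(BJ)/def2-SVP gives a barrier, counted from the complex of the two partners, that is 2.9 kcal/mol higher, in electronic energy in the gas phase.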